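What can be read off the drawings alone? The first partner, `N=[C:2]=[CH2:4]`, is a chain of three atoms: the methylene end C4 is doubly bonded to the central carbon C2, and C2 carries a doubly bonded nitrogen. The second partner, `[H]/N=[C:8]1/CC[C:5]1=O`, is a ring of four carbons. In that ring C5 carries the carbonyl oxygen, its neighbour C8 carries the imine nitrogen, and two methylene groups complete the cycle. The product `[H]/N=[C:8]1/CC[C:5](=O)[CH2:4]/[C:2]1=N\[H]` is a ring of six carbons in which C4 and C2 stand between C5 and C8. Two bonds form, C4-C5 and C2-C8, and one bond breaks, C5-C8. At the transition state the reacting atoms form a ring of four atoms.

What would somebody say who had the structures and nothing else? The forecaster reasoned that C4 would attack the carbonyl carbon C5 while the small ring was still whole. It reasoned that this attack would weaken the ring bond next to the carbonyl group. The forecaster expected C8 to swing over to C2 only once the ring bond had given way. An addition stage and then an opening and reclosing stage, both through one transition state, would be the shape of the path. The forecaster judged that the cleavage of the ring bond would mark the transition state, so that it should lie late. To the forecaster, the relief gained on opening the ring would ease the climb, but the breaking of a carbon-carbon bond with separated charges should keep it costly.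

Two conventions have to be known ahead of any number: bond orders are Wiberg bond orders in the IAO basis, and unless something else is named, an energy here is an electronic energy at B3LYP-D3(BJ)/def2-SVP in the gas phase, and a barrier is counted from the complex of the two partners.

How do the three changing bonds stand near the reactant end of the path? In the calculation, 24% into the stretch of the path in which the bonds change, the electronic energy at B3LYP-D3(BJ)/def2-SVP in the gas phase stands at 40.4 kcal/mol above the complex of the two partners; C4-C5 is 1.85 Å long (bond order 0.44), C2-C8 is 2.65 Å long (0.01), C5-C8 is 1.66 Å long (0.81). The next thing to know is the sequence, and on that along the path C4-C5 changes before C2-C8. For the ring bond and the closing bond, the blind forecast that C5-C8 would change before C2-C8 along the path has the numbers leaning in its favour: they put C5-C8 ahead, though not by enough on every measure for a firm call.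

Where on this stretch is the top? The transition state comes at 41% of the stretch of the path in which the bonds change. On its position: the blind forecast that the transition state would be late does not hold: judged by how far the bond changes have come, the transition state is central. The forecast that the path would run in two stages does not hold: the path has a single stage.

How high is that top? The path's own level yields a 52.9 kcal/mol barrier in electronic energy above the complex of the two partners at B3LYP-D3(BJ)/def2-SVP in the gas phase. A second functional on the same geometries returns a 52.6 kcal/mol barrier in electronic energy above the complex of the two partners at ωB97M-V/def2-TZVP//B3LYP-D3(BJ)/def2-SVP in the gas phase. As to the height, the blind forecast of 32.0 kcal/mol for the barrier in electronic energy above the complex of the two partners at B3LYP-D3(BJ)/def2-SVP in the gas phase came out 20.9 kcal/mol too low.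

What is left to look at is the product end of the path. There the computed path shows that 97% into the stretch of the path in which the bonds change, the electronic energy at B3LYP-D3(BJ)/def2-SVP in the gas phase stands at 19.2 kcal/mol below the complex of the two partners; C4-C5 is 1.55 Å long (bond order 0.93), C2-C8 is 1.77 Å long (0.84), C5-C8 is 2.40 Å long (0.02).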